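In `COC(=O)c1ccc([CH2:3][C:7][O:4]C)cc1>>COC(=O)c1ccc(/[CH:3]=[CH:7]/[O:4]C)cc1`, you have to make H3-C7 and break H3-C3. The step drawn here, read from left to right, is a 1,2-shift of hydrogen in a singlet carbene.

What is the molecule on the left? It is `C[O:4][C:7][CH2:3]c1ccc(C(=O)OC)cc1`, a benzene ring carrying a methyl ester group on one ring carbon and, on the carbon opposite, the methylene carbon C3. C3 carries two hydrogens, H3 among them, and is joined to C7. And C7? That is the carbene carbon: it has two bonded partners, C3 and the methoxy oxygen O4, and no hydrogen. What stands on the right? It is `C[O:4]/[CH:7]=[CH:3]/c1ccc(C(=O)OC)cc1`, a benzene ring with the methyl ester group opposite an alkene carbon, C3. Now C3 has one hydrogen, the ring and C7 as its partners, and C7 has three partners: C3, O4 and the former H3. Which bond changes beyond the two you began with? C3-C7 rises to a double bond. How is that double bond drawn? Trans: the ring on C3 and the methoxy group on C7 stand on opposite sides of it.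

Electronic energies in the gas phase are used throughout; by reaction energy is meant the difference between the reactant and the product, each at its lowest located minimum; the geometries come from B3LYP-D3(BJ)/def2-SVP and stay the same at both levels. This step's reaction energy reads -53.3 kcal/mol at M06-2X/def2-TZVP and -50.2 kcal/mol at ωB97M-V/def2-TZVP: a shift of +3.1 kcal/mol. Within the class, over 117 counted steps, the shift has a median of +2.5 kcal/mol, eight of ten from +1.8 kcal/mol to +3.1 kcal/mol; among those counted, this step lies at the upper end of that span. On a further step of the class, the class's rule gives its reaction energy at ωB97M-V/def2-TZVP as the one at M06-2X/def2-TZVP plus 2.5 kcal/mol, usually to within 0.7 kcal/mol (how far the span above reaches from its median); that margin is on the change of level alone. Applied to this step, the rule turns -53.3 kcal/mol into -50.8 kcal/mol (plus 2.5 kcal/mol); the value computed at ωB97M-V/def2-TZVP is -50.2 kcal/mol, 0.6 kcal/mol away, inside the margin.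

How often such an estimate holds was counted on some computed cases of the class; for further cases it may hold less often.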